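I begin with the drawing, `C/[N:3]=[N+:6](\C)[N-:5]C(=O)C(F)F.Br[C:1]#[CH:2]>>C[N:3]1[N:6](C)[N:5](C(=O)C(F)F)[C:1](Br)=[CH:2]1`. Which groups sit on the reacting atoms? N3 carries a methyl group. N6 carries the other methyl group and the formal plus charge. N5 carries the formal minus charge and the difluoroacetyl group. On the other molecule, C1 carries the bromine and C2 carries the hydrogen. N3-C2 forms, N5-C1 forms, C1-C2 drops to a double bond, and N3-N6 drops to a single bond. The product is a ring of five atoms. The step drawn here, read from left to right, is a 1,3-dipolar cycloaddition of an azimine to an alkyne.

How high should the climb be? The forecaster reasoned that the charge on N5 would spread onto the acyl oxygen. It thought the difluoromethyl group would pull further density away. It expected the bromine to lower the empty pi level of the alkyne a little. The forecaster judged that a dipole built of nitrogen lone pairs would be more reactive than an azide, so its barrier should lie under that of an azide addition. The acyl group and the bromine beside the forming bonds should push it up again, and the lost amide conjugation should do the same.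

And the energy of the whole step? The forecaster reasoned that two strong sigma bonds would replace two weak pi bonds. It judged the starting dipole to be a high-energy species, and it expected a strongly downhill step.

I fix my convention now: energies are given in electronic energy at ωB97M-V/def2-TZVP//B3LYP-D3(BJ)/def2-SVP in the gas phase, unless something else is named, and a barrier is counted from the separated molecules. I commit to that count. The calculation finds a barrier of 13.2 kcal/mol in electronic energy above the separated molecules at ωB97M-V/def2-TZVP//B3LYP-D3(BJ)/def2-SVP in the gas phase. The blind forecast of 15.0 kcal/mol for the barrier in electronic energy above the separated molecules at ωB97M-V/def2-TZVP//B3LYP-D3(BJ)/def2-SVP in the gas phase lies 1.8 kcal/mol over the calculated value and counts as a hit.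

Now I move the zero. The same saddle point, taken from the pair already in contact, stands at a barrier of 16.1 kcal/mol in electronic energy above the complex of the two partners at ωB97M-V/def2-TZVP//B3LYP-D3(BJ)/def2-SVP in the gas phase. Counted from the complex of the two partners the barrier in electronic energy at B3LYP-D3(BJ)/def2-SVP in the gas phase is 4.9 kcal/mol higher than counted from the separated molecules. Keep basis-set superposition in mind: with a double-zeta basis, partners that sit close use each other's basis functions, so the complex and the saddle point both come out a few kcal/mol too low relative to the separated molecules.

Now I change the method and touch nothing else. Keeping the structures of the saddle point and of the minima on both sides as B3LYP-D3(BJ)/def2-SVP gave them, the barrier in electronic energy above the separated molecules in the gas phase is 7.1 kcal/mol at B3LYP-D3(BJ)/def2-SVP, 5.9 kcal/mol at B3LYP-D3(BJ)/6-31G(d), 12.4 kcal/mol at B3LYP-D3(BJ)/def2-TZVP, 11.4 kcal/mol at PBE0-D3(BJ)/def2-TZVP and 13.2 kcal/mol at ωB97M-V/def2-TZVP. I take the shifts one at a time. Set against B3LYP-D3(BJ)/def2-SVP, B3LYP-D3(BJ)/6-31G(d)//B3LYP-D3(BJ)/def2-SVP lowers the barrier, counted from the separated molecules, by 1.2 kcal/mol, both in electronic energy in the gas phase. Next, set against B3LYP-D3(BJ)/def2-SVP, B3LYP-D3(BJ)/def2-TZVP//B3LYP-D3(BJ)/def2-SVP raises the barrier, counted from the separated molecules, by 5.3 kcal/mol, both in electronic energy in the gas phase. Then, set against B3LYP-D3(BJ)/def2-SVP, PBE0-D3(BJ)/def2-TZVP//B3LYP-D3(BJ)/def2-SVP raises the barrier, counted from the separated molecules, by 4.3 kcal/mol, both in electronic energy in the gas phase.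

That settles the climb, and I turn to where the step leads. The path ends with a reaction energy in electronic energy between the minima at the two ends of the path at ωB97M-V/def2-TZVP//B3LYP-D3(BJ)/def2-SVP in the gas phase that comes to -54.2 kcal/mol. The geometry's own method has a reaction energy in electronic energy between the minima at the two ends of the path at B3LYP-D3(BJ)/def2-SVP in the gas phase that comes to -55.4 kcal/mol. The free molecules have a reaction energy in electronic energy between the separate, relaxed molecules of the two sides at ωB97M-V/def2-TZVP//B3LYP-D3(BJ)/def2-SVP in the gas phase that comes to -63.5 kcal/mol. The blind forecast of -48.0 kcal/mol for the reaction energy in electronic energy between the separate, relaxed molecules of the two sides at ωB97M-V/def2-TZVP//B3LYP-D3(BJ)/def2-SVP in the gas phase lies 15.5 kcal/mol over the calculated value.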